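How high is the barrier when the cyclohexyl radical meets this substrate? The step as drawn is `c1(C(O)=O)c(cc(-c2c3ccccc3c(C)cc2)cc1)NS(=O)(=O)c1ccc([C:5](=[CH2:7])C(C)C)cc1.C1CC[CH:4]CC1>>c1(-c2cc(c(cc2)C(O)=O)NS(=O)(c2ccc([C:5](C(C)C)[CH2:7][CH:4]3CCCCC3)cc2)=O)c2c(c(C)cc1)cccc2`. The drawing shows an attack of a carbon radical at the methylene end of a vinyl arene.

Start with the drawing. One new bond forms, C7-C4, between the methylene carbon C7 of the substrate and the radical carbon C4 of the six-membered ring. No bond breaks as drawn. C7-C5 becomes single. C7 carries two hydrogens, and C5 carries the isopropyl group and a benzene ring. The para position of that ring holds the sulfonyl group of a sulfonamide, whose nitrogen sits on a benzoic acid ring with a methylnaphthyl group. None of that far part changes in the drawing. In the product, C5 is the radical carbon, bonded to C7, the isopropyl group and the benzene ring.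

So a practical chemist has three things to ask. How close are C4 and C7 at the saddle? How much has the double bond stretched there? And where does the step finish in energy?

The computation yields C7-C4 of length 2.30 Å at the saddle and a C7-C5 distance of 1.36 Å in the transition structure. Beside these stand a C7-C5 distance of 1.33 Å at the path's start and a C7-C5 distance of 1.50 Å at the product end of the path. The new bond has C7-C4 at 1.56 Å at the path's end.

Now the energy. Here, gas-phase electronic energy is meant, counted from the complex of both partners. The source of both energies and geometries is OrbMol v2, a neural network potential. The two partners face a barrier that comes to 6.5 kcal/mol. For the step as a whole, the computation returns a reaction energy of -25.2 kcal/mol from one end of the path to the other. One arrangement and conformer of the partners was followed, and a lower one is not ruled out. The potential approximates ωB97M-V with def2-TZVPD.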